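I begin with what the forecaster could see. It had the two drawn sides, the list of bonds that change, and the questions. It had no length, no bond order and no energy from any calculation.

I read the structures myself. The reactant is `O=[CH:2][CH2:7][C@H:1]1CO1`. C1 is a carbon of a three-membered ring that holds one oxygen, and it bears H1. C7 is the methylene carbon between C1 and the aldehyde carbon C2. The products are `C1O[C:1]1=[CH2:7]` and `O=[CH2:2]`. Three bonds are made or lost. C2-H1 forms. C1-H1 breaks. C2-C7 breaks. C7-C1 rises to a double bond. The reacting atoms H1, C1, C7 and C2 form a ring of four atoms at the transition state.

Now the forecaster's reasoning. The forecaster reasoned that a hydrogen transfer inside a four-membered ring has poor orbital overlap and should therefore be costly. It reasoned that the new double bond, exocyclic to the small ring, would make a high-energy alkene. The forecaster argued that the carbonyl group of the reactant is strong, so that little would be won at C2 in return. From this it expected a product side of high energy and a transition state that should look like the products. The forecaster pictured C2-C7 as stretched well beyond a normal single bond, and it pictured C2-H1 as largely made. The barrier should, in the forecaster's view, be that of four-centre aldehyde fragmentations, raised further by the emerging ring alkene.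

I turn to the calculation.

The saddle point and the energies at B97-D3/def2-mSVP are those of the data set of Grambow, Pattanaik and Green: electronic energies in the gas phase, each side as the set optimised it, the molecules of a side together as one complex. The set checked that the motion of the imaginary mode fits the bonds that change and reports no path followed down from the saddle point. Bond orders (Wiberg, IAO basis) and IAO charges are ours, at B3LYP-D3(BJ)/def2-SVP on the set's geometries, as is any energy named at that level.

I look at the geometry. The reactant has C1-H1 measuring 1.09 Å in the reactant and C2-C7 measuring 1.52 Å. The saddle point shows C2-H1 at 1.25 Å and C1-H1 at 1.76 Å and C2-C7 at 1.72 Å at the transition state. The new bond to hydrogen can be set beside its final value, C2-H1 measuring 1.11 Å in the products' complex. The mode that goes with this structure has a single imaginary frequency of 982i cm-1.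

Next I ask how far each bond has come. On the two bonds to H1: C2-H1 has made 71% of its change in bond order at the transition state, and C1-H1 has made 80% of its change in bond order. On the carbon-carbon bond: C2-C7 has made 29% of its change in bond order. I set them side by side: C2-H1 is further along than C2-C7 at the transition state, and C1-H1 is further along than C2-C7 at the transition state. The bond orders say it too: the bond order of C2-C7 at the transition state, 0.71, is larger than that of C1-H1, 0.19. The fourth bond of the ring appears as C7-C1 with a bond order of 1.15 at the transition state. As an overall figure, on average the three forming and breaking bonds stand at 60% of their change in bond order.

A glance at the charges. For the hydrogen the calculation gives 0.14 e on H1 in the reactant and 0.02 e on H1 at the transition state. For the ring carbon it gives 0.08 e on C1 in the reactant and 0.30 e on C1 at the transition state.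

Now the energies. The calculation gives a barrier of 72.7 kcal/mol above the reactant. For the step as a whole it gives a reaction energy that comes to 29.6 kcal/mol. The way back has a 43.1 kcal/mol reverse barrier above the products' complex.

I go through the verdicts one by one. On the position of the transition state: the blind forecast that the transition state would be late holds: the transition state is late. On the new bond to hydrogen: the blind forecast of 1.40 Å for C2-H1 at the transition state is 0.15 Å longer than the calculated value and counts as a hit. On the carbon-carbon bond: the forecast of 2.10 Å for C2-C7 is 0.38 Å longer than the calculated value. On the barrier: the blind forecast of 77.0 kcal/mol for the barrier lies 4.3 kcal/mol over the calculated value.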